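What sits next to the reacting atoms in `C[CH2:9][OH:4].COC[C:5](c1ccc(Cl)cc1)=[O:7]>>C[CH:9]=[O:4].COC[C@H:5](c1ccc(Cl)cc1)[OH:7]`? C9 is the alcohol carbon of ethanol: it bears a methyl group, O4 and H9, and H4 sits on O4. C5 is the carbonyl carbon of the ketone: it bears a para-chlorophenyl ring on one side and a methoxymethyl group on the other, and O7 is its carbonyl oxygen. The drawn products settle what has to change. H9-C5 forms and H9-C9 breaks; H4-O7 forms and O4-H4 breaks. C9-O4 rises to a double bond and C5-O7 drops to a single bond.

The step drawn here, read from left to right, is an uncatalysed transfer of two hydrogens from an alcohol to a carbonyl group.

What should one expect from these structures alone? The forecaster reasoned that H9 would leave as a hydride-like unit from a carbon with no negative charge. It expected C5 to be only moderately electrophilic. The forecaster thought that the aryl ring would stabilise the ketone and that this would do nothing for the barrier. The forecaster judged that the inductive pull of the methoxymethyl group would help only a little. The forecaster concluded that the transfer would be a hard step. For the far end of the step, the forecaster argued that reducing a conjugated ketone should release less energy than reducing an aldehyde, because conjugation would be lost. It expected the exchange to be uphill. The forecaster reasoned that the inductive pull of the ether group would offset part of the cost.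

How high is the climb, and measured in what? Any height needs its terms fixed first: unless the sentence names something else, read every energy as electronic energy at ωB97M-V/def2-TZVP on geometries from B3LYP-D3(BJ)/def2-SVP in the gas phase and every barrier as measured from the separated molecules. On those terms the calculation gives a 29.7 kcal/mol barrier at ωB97M-V/def2-TZVP//B3LYP-D3(BJ)/def2-SVP in the gas phase, in electronic energy, above the separated molecules. The blind forecast of 45.0 kcal/mol for the barrier in electronic energy above the separated molecules at ωB97M-V/def2-TZVP//B3LYP-D3(BJ)/def2-SVP in the gas phase lies 15.3 kcal/mol over the calculated value.

What happens to that height once vibrations count? With zero-point energy the step has a 26.4 kcal/mol barrier at ωB97M-V/def2-TZVP//B3LYP-D3(BJ)/def2-SVP in the gas phase, in electronic energy with zero-point energy, above the separated molecules. Next comes the heat taken up at constant pressure in reaching the saddle point, with thermal motion and pressure-volume work included. That quantity, the enthalpy of activation, comes to a 25.8 kcal/mol barrier at ωB97M-V/def2-TZVP//B3LYP-D3(BJ)/def2-SVP in the gas phase, in enthalpy, above the separated molecules. What about free energy? The harmonic treatment comes to a 38.4 kcal/mol barrier at ωB97M-V/def2-TZVP//B3LYP-D3(BJ)/def2-SVP in the gas phase, in free energy (harmonic, 1 atm), above the separated molecules. Does the standard state matter? Moving to the other standard state, the harmonic treatment yields a 36.6 kcal/mol barrier at ωB97M-V/def2-TZVP//B3LYP-D3(BJ)/def2-SVP in the gas phase, in free energy (harmonic, 1 M), above the separated molecules. Do the low modes alter this? Treated after Grimme, they bring a 39.4 kcal/mol barrier at ωB97M-V/def2-TZVP//B3LYP-D3(BJ)/def2-SVP in the gas phase, in free energy (low modes after Grimme, 1 atm), above the separated molecules. On the other standard state, the same treatment brings a 37.5 kcal/mol barrier at ωB97M-V/def2-TZVP//B3LYP-D3(BJ)/def2-SVP in the gas phase, in free energy (low modes after Grimme, 1 M), above the separated molecules.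

Where does the step lead? The step carries a 3.2 kcal/mol reaction energy at ωB97M-V/def2-TZVP//B3LYP-D3(BJ)/def2-SVP in the gas phase, in electronic energy, between the minima at the two ends of the path. It also shows a 5.6 kcal/mol reaction energy at B3LYP-D3(BJ)/def2-SVP in the gas phase, in electronic energy, between the minima at the two ends of the path. The calculation adds a 1.3 kcal/mol reaction energy at ωB97M-V/def2-TZVP//B3LYP-D3(BJ)/def2-SVP in the gas phase, in electronic energy, between the separate, relaxed molecules of the two sides. The blind forecast of 3.0 kcal/mol for the reaction energy in electronic energy between the separate, relaxed molecules of the two sides at ωB97M-V/def2-TZVP//B3LYP-D3(BJ)/def2-SVP in the gas phase lies 1.7 kcal/mol over the calculated value and counts as a hit.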